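For the reaction `O=[C:1]=[CH:5]Cl.C1[CH:2]=[CH:3]1>>O=[C:1]1[C@@H:5](Cl)[C@@H:3]2C[C@H:2]12`, which bonds change between which atoms, and what does the barrier of the step come to?

In `O=[C:1]=[CH:5]Cl`, C5 bears one chlorine and one hydrogen and is doubly bonded to C1. C1 bears no hydrogen and is doubly bonded to the oxygen as well, so it is the central carbon of the ketene unit. The partner `C1[CH:2]=[CH:3]1` is a three-membered carbon ring with one double bond. C2 and C3 are the two carbons of that double bond. Each bears one hydrogen, and each is joined to the unlabelled methylene carbon. The two ends of this alkene carry the same groups as drawn, so the labels C2 and C3 mark the same kind of atom in the reactant. The step drawn here, read from left to right, is a [2+2] cycloaddition of a ketene with an alkene to a cyclobutanone.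

Two new bonds link the two molecules. C5-C3 forms between the chlorine-bearing carbon of the ketene and one alkene carbon. C1-C2 forms between the carbonyl carbon and the other alkene carbon. C5-C1 drops to a single bond, and C2-C3 drops to a single bond. The carbon-oxygen double bond and the carbon-chlorine bond are drawn on both sides of the arrow.

The product `O=[C:1]1[C@@H:5](Cl)[C@@H:3]2C[C@H:2]12` has a four-membered ring and a three-membered ring that share one bond. The ketone ring runs through C1, C5, C3 and C2, and the shared bond is C2-C3. C5 now carries chlorine, hydrogen and two ring bonds, and it is drawn as a stereocentre, as are C3 and C2.

Both barriers count from the separated molecules, at B3LYP-D3(BJ)/def2-SVP in the gas phase, with geometries and harmonic frequencies of that level; in this class two molecules meet at the saddle point. Zero-point energy is what a molecule's vibrations keep at absolute zero; a barrier takes in its change from starting point to saddle point. The barrier goes from 9.0 kcal/mol in electronic energy to 10.4 kcal/mol with zero-point energy: by +1.4 kcal/mol. 86 reactions of the class are counted: their median correction is +1.4 kcal/mol, and four of five run from +0.9 kcal/mol to +1.9 kcal/mol. What to try on a further reaction of the class: add 1.4 kcal/mol, allow a margin of 0.5 kcal/mol; at least four cases in five stayed inside that. For this reaction the sum is 10.4 kcal/mol, the computed barrier 10.4 kcal/mol: a gap of 0.0 kcal/mol, inside the margin.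

How often such an estimate holds was counted on some computed cases of the class; for further cases it may hold less often.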